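In `C1CCC([c:11]2[n:5][n:10][cH:2][n:3][n:6]2)C1.CO[C:8]#[CH:9]>>CO[C:8]1=[CH:9][C@:11]2(C3CCCC3)[N:5]=[N:10][C@H:2]1[N:3]=[N:6]2` the bonds to be made are C2-C8 and C11-C9, both new, and no bond breaks. As drawn, from left to right, this step is a Diels-Alder reaction of an azine with an alkyne. The azine `[cH:2]1[n:10][n:5][c:11](C2CCCC2)[n:6][n:3]1` is a six-membered ring of C11, N5, N10, C2, N3 and N6, with C2 and C11 opposite each other. C11 carries a cyclopentyl group and C2 a hydrogen. The alkyne `[CH:9]#[C:8]OC` has its triple bond between C8, which carries a methoxy group, and C9, which carries a hydrogen. As drawn, the methoxy-bearing C8 joins the hydrogen-bearing C2, and the hydrogen-bearing C9 joins C11 with its cyclopentyl group. C8-C9 drops to a double bond. In the ring of the azine, C2-N3, C2-N10, N5-C11 and N6-C11 drop to single bonds, while N3-N6 and N10-N5 rise to double bonds. The product `CO[C:8]1=[CH:9][C@:11]2(C3CCCC3)[N:5]=[N:10][C@H:2]1[N:3]=[N:6]2` is bicyclic: C2 and C11 are its bridgeheads, linked by three bridges of two atoms each, namely C8 and C9, N10 and N5, N3 and N6. C2 now bears hydrogen, C8, N3 and N10, and C11 bears the cyclopentyl group, C9, N5 and N6.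

The geometries come from B3LYP-D3(BJ)/def2-SVP; the barriers, electronic energies in the gas phase, count from the separated molecules. Between B3LYP/def2-SVP and B3LYP-D3(BJ)/def2-SVP this step's barrier moves by -8.6 kcal/mol: from 21.0 kcal/mol to 12.4 kcal/mol. In its class the 182 steps computed alike have a median move of -9.1 kcal/mol; eight of ten of those steps lie between -10.9 kcal/mol and -7.2 kcal/mol: this step lies inside that span. The B3LYP-D3(BJ)/def2-SVP barrier of a next step computed alike is estimated from its B3LYP/def2-SVP barrier by adding the class's median, and 1.9 kcal/mol is the allowance: for eight of ten or more of the counted steps the allowance was enough. This step's own barriers, 21.0 kcal/mol at B3LYP/def2-SVP and 12.4 kcal/mol at B3LYP-D3(BJ)/def2-SVP, differ by 8.6 kcal/mol; counting the median in, the sum is 11.9 kcal/mol, the distance 0.5 kcal/mol: within the allowance. This step does not belong to the 182 steps counted.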